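Notes on this pair: `O=[C:1]=[CH:4]F.CC(C)(C)[CH:7]=[O:2]>>CC(C)(C)[C@@H:7]1[C@H:4](F)[C:1](=O)[O:2]1` and `C[CH:4]=[C:1]=O.CC(C)(C)[CH:7]=[O:2]>>CC(C)(C)[C@H:7]1[C@@H:4](C)[C:1](=O)[O:2]1`.

As drawn, from left to right, either reaction is a [2+2] cycloaddition of a ketene with a carbonyl compound to a beta-lactone.

Only one thing differs between the two: the group on C4 is fluoro in the fluoro member and methyl in the methyl member. Each member starts from a ketene, with C4 double-bonded to C1 and C1 double-bonded to its own oxygen; C4 also carries one hydrogen beside the varied group. The partner in both is the same aldehyde: C7 carries a hydrogen and a tert-butyl group and is double-bonded to O2. Two bonds form, C4-C7 and C1-O2, and none breaks as drawn. C4-C1 drops to a single bond, and C7-O2 drops to a single bond. Worth keeping straight: the varied group sits directly on C4, a reacting atom that gains a bond through C4-C7, and it stays there in the product. Each product is a beta-lactone, a four-membered ring of C1, C4, C7 and O2. C1 keeps its outer oxygen as the ring carbonyl, O2 is the ring oxygen, C7 holds the tert-butyl group, and C4 holds a hydrogen and the fluoro or methyl group. Both products are drawn with defined stereocentres at C4 and C7.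

All barriers here come from one level, B3LYP-D3(BJ)/def2-SVP, in the gas phase; a gap is called only where it is larger than 1.0 kcal/mol; the geometries come from B3LYP-D3(BJ)/def2-SVP for both kinds of energy, the harmonic frequencies from the same level; a barrier means, for both members, the height above the separated molecules; for the free energies every molecule counts as an ideal gas at 1 atm and 298.15 K; at the saddle point the two molecules move as one: of two molecules' translation and rotation only one molecule's is left, and the free energy counts that loss where the electronic energy does not.

In electronic energy one finds a barrier of 10.1 kcal/mol for the fluoro member and of 21.2 kcal/mol for the methyl member: the fluoro member has the lower barrier, by 11.1 kcal/mol.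

The fluoro member's barrier stands at 24.5 kcal/mol and the methyl member's at 35.6 kcal/mol in free energy; the gap is 11.1 kcal/mol, and the lower barrier is the fluoro member's.

The fluoro member's barrier moves by +14.4 kcal/mol from electronic energy to free energy, the methyl member's by +14.4 kcal/mol: taken as the methyl member's barrier less the fluoro member's, the gap is +11.1 kcal/mol before the change and after, the same to the tenth.

Over 461 counted pairs, made of 357 reactions of this class, a gap moves by 0.3 kcal/mol in the median where a barrier moves by 14.1 kcal/mol (sizes alone), and by 0.8 kcal/mol or less in eight pairs of ten; 338 of the pairs have a gap that is called in electronic energy: in free energy the order is kept in 325 of these, turned round in none and too close to call in 13; the count takes in this pair too.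

If a further pair of this class is in question, the gap in electronic energy stands for the gap in free energy, give or take 0.8 kcal/mol in eight cases of ten; a barrier by itself moves by 14.1 kcal/mol in the median, at least twice as far as a gap (0.3 kcal/mol); the 0.8 kcal/mol comes from the spread of the gaps' moves and says nothing of the error of the harmonic treatment.

This pair's gap moves by 0.0 kcal/mol, within the allowance of 0.8 kcal/mol; the fluoro member has the lower barrier in electronic energy and in free energy alike: the order holds.

How often such an estimate holds was counted on some computed cases of the class; for further cases it may hold less often.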